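Trust the drawing before any number: `C[N+:3](=[CH2:6])[C-:5](C#N)[C:9](C1CC1)=[O:4]>>C[N:3]1[CH2:6][O:4][C:9](C2CC2)=[C:5]1C#N`. N3 carries the formal positive charge and a methyl group, and it is bonded to two carbons: the methylene end C6, by a double bond as drawn, and C5. C5 carries the formal negative charge and the cyano group, and it is bonded to C9. C9 carries the cyclopropyl group and, by a double bond as drawn, O4. In the reactant O4 is bonded to C9 alone, and C6 has N3 as its only neighbour among the heavy atoms.

The step drawn here, read from left to right, is a ring closure of an acyl azomethine ylide to a 4-oxazoline.

The drawing asks for one new bond: C6-O4 forms. The right-hand side holds a five-membered ring. Going round it from N3, one meets C6, O4, C9 and C5. As drawn, N3-C6 drops to a single bond, C9-O4 drops to a single bond, and C5-C9 rises to a double bond. Both formal charges are gone there. The cyano group stays on C5, the cyclopropyl group on C9 and the methyl group on N3.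

What the path does is still open. Before any number is taken on trust, its terms need fixing: barriers are counted from the minimum at the reactant end of the path; unless something else is named they are given in electronic energy, in the gas phase, at B3LYP-D3(BJ)/def2-SVP. Likewise, by bond order is meant the Wiberg bond order in the IAO basis.

Where does the transition state lie? The transition state comes at 50% of the stretch of the path in which the bonds change. And how far has the bond change come at that point? Judged by how far the bond change has come at the transition state, 35% (under 40% early, over 60% late), the transition state is early; the per cent of the stretch says where it lies on the way, which is another measure. What separates C6 from O4 at the top? At 50% of the stretch of the path in which the bonds change the electronic energy at B3LYP-D3(BJ)/def2-SVP in the gas phase is 10.0 kcal/mol above the minimum at the reactant end of the path, with C6-O4 at 2.02 Å (bond order 0.38).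

How high is the barrier, and what does a second level make of it? Computed, the climb is a 10.0 kcal/mol barrier in electronic energy above the minimum at the reactant end of the path at B3LYP-D3(BJ)/def2-SVP in the gas phase. Beside it stands a 7.9 kcal/mol barrier in electronic energy above the minimum at the reactant end of the path at ωB97M-V/def2-TZVP//B3LYP-D3(BJ)/def2-SVP in the gas phase. The path runs in one stage.

Can C6-O4 be pinned to a place on the stretch: where does it reach the midpoint of its change? C6-O4 reaches half of its change at 62% of the stretch of the path in which the bonds change. Where do C6 and O4 stand towards the close of the stretch? At 99% of the stretch of the path in which the bonds change the electronic energy at B3LYP-D3(BJ)/def2-SVP in the gas phase is 0.5 kcal/mol above the minimum at the reactant end of the path, with C6-O4 at 1.51 Å (bond order 0.84).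

Is it finished? At 99% of that stretch the path is not yet at its end: the energy there lies 2.0 kcal/mol above the minimum at the product end of the path. The step carries a reaction energy of -1.5 kcal/mol in electronic energy between the minima at the two ends of the path at B3LYP-D3(BJ)/def2-SVP in the gas phase.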